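Notes to self on this step. The forecaster saw the structures, the bonds that change, the level, the medium and what was asked. It saw no number of the calculation. Open at this stage: the barrier, the two distances, and where the transition state sits between the two ends of the path.

The step as drawn is `OC/[C:5](=[CH:7]\CCC[CH:9]=[CH2:2])[CH:1]=[CH2:4]>>OC[C:5]1=[CH:1][CH2:4][CH2:2][C@H:9]2CCC[C@H:7]21`.

As drawn, from left to right, this step is an intramolecular Diels-Alder reaction.

Reading the left side first: the double bonds C1-C4 and C7-C5 are joined through C5-C1, and a hydroxymethyl group sits on C5. A chain of three methylene groups links C7 to C9, and C9-C2 is a terminal alkene. C4 and C2 are the two free methylene ends. Nothing on the drawing carries a formal charge, and the oxygen takes no part in the bonds that change. On the right side, C7-C9 and C4-C2 are new bonds. C5-C1 rises to a double bond, while C7-C5, C1-C4 and C9-C2 each drop to a single bond. The product as drawn has a six-membered ring fused to a five-membered ring.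

Now the forecast, from the structures alone. The forecaster reasoned that the alkene was not electron-poor and that the conjugated unit had no strong donor. It concluded that the step would have no polar driving force. The barrier should then sit near that of a thermal hydrocarbon cycloaddition. The conjugated unit would have to be held in its less favourable planar form, and the short chain would add some cost. Linking both partners in one molecule should spare part of the entropy cost, so the forecaster expected a barrier below that of a comparable bimolecular case.

The forecaster argued that the chain would set the imbalance between the two new bonds. C7-C9 would be held at the shorter distance by the ring it closes, and C4-C2 should stay the longer of the two. The hydroxymethyl group on C5 might pull C4-C2 in a little, but the forecaster judged that effect too weak to reverse the order. Both distances should lie beyond bonding yet inside van der Waals contact. The forecaster concluded that the transition state would be central, midway between reactant and product.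

Now the calculation, each item with its verdict beside it. Energies are given in free energy (low modes after Grimme, 1 M) at ωB97X-D/def2-TZVP//B3LYP-D3(BJ)/def2-SVP in the gas phase and a barrier is counted from the reactant at its lowest located minimum, unless something else is named. The calculation gives a 31.0 kcal/mol barrier above the reactant at its lowest located minimum, in free energy (low modes after Grimme, 1 M) at ωB97X-D/def2-TZVP//B3LYP-D3(BJ)/def2-SVP in the gas phase. The blind forecast of 27.5 kcal/mol for the barrier in free energy (low modes after Grimme, 1 M) above the reactant at its lowest located minimum at ωB97X-D/def2-TZVP//B3LYP-D3(BJ)/def2-SVP in the gas phase came out 3.5 kcal/mol too low. Across the whole step there is a -33.6 kcal/mol reaction energy between the reactant and the product, each at its lowest located minimum, in free energy (low modes after Grimme, 1 M) at ωB97X-D/def2-TZVP//B3LYP-D3(BJ)/def2-SVP in the gas phase. The path has a single stage.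

Next, the distances. The optimised structure has C7-C9 measuring 2.34 Å at the transition state, against C7-C9 measuring 1.55 Å at the product end of the path. The blind forecast of 2.15 Å for C7-C9 at the transition state came out 0.19 Å too short. Then the other forming bond. The same structure has C4-C2 measuring 2.18 Å, against C4-C2 measuring 1.53 Å at the product end of the path. The blind forecast of 2.32 Å for C4-C2 at the transition state came out 0.14 Å too long, which counts as a hit. C4-C2 at the transition state, 2.18 Å, is shorter than C7-C9, 2.34 Å. The blind forecast that C7-C9 would be the shorter of the two does not hold.

By bond order is meant the Wiberg bond order in the IAO basis, by charge the IAO charge, at B3LYP-D3(BJ)/def2-SVP. How far have the bonds come? The bond order of C4-C2 at the transition state, 0.40, is larger than that of C7-C9, 0.31. The conjugated unit carries a C5-C1 bond order of 1.35 at the transition state, a C7-C5 bond order of 1.48 and a C1-C4 bond order of 1.49. The alkene carries a C9-C2 bond order of 1.53. C7-C9 stands at 31% of its change in bond order, and C4-C2 stands at 39% of its change in bond order. The two forming bonds have made 35% of their change in bond order on average, with a synchronicity of 0.89 at the transition state. The blind forecast that the transition state would be central does not hold: the transition state is early.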